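How far, and which way, is the barrier of a step like this one corrected, and what margin do I keep on a further step of its class?

Take the ring of atoms in which the bonds change: at the saddle point of `C=C(N)/[CH:9]=[CH:4]/[NH:3]CO>>C=C(N)[C@H:9]1[CH-:4][N@H+:3]1CO`, N3, C4 and C9 form a ring of three atoms. A carbon-nitrogen bond forms and a carbon-carbon double bond becomes a single bond: this pattern the step shares with the other members of its class, steps that start from one molecule, all from a public data set, all recomputed at one level. For the class it counts which bonds change and which of them share an atom, nothing else in the molecule; no member has more than 10 non-hydrogen atoms.

Now let us read the drawing patiently. The reactant is a neutral open chain with two carbon-carbon double bonds. The one that reacts is C4-C9, and each of its carbons carries one hydrogen. C4 also carries N3, an amine nitrogen with one hydrogen and a hydroxymethyl group, whose oxygen stands outside the reacting atoms. C9 also carries a carbon that holds an amino group and a terminal methylene, and this second double bond stands outside the reacting atoms as well.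

In this step N3-C9 is the new bond, and C4-C9 drops to a single bond. What is new in the product is a three-membered ring of N3, C4 and C9. N3 now bears a formal positive charge, along with its hydrogen and its hydroxymethyl group. C4 bears a formal negative charge and its one hydrogen. C9 bears its hydrogen and the aminovinyl group, and it is drawn as a stereocentre, as is N3.

The two barriers are taken from the minimum at the reactant end of the path; one level serves throughout, B3LYP-D3(BJ)/def2-SVP, for geometries and harmonic frequencies too; free energies are for an ideal gas at 1 atm, 298.15 K; in this class one molecule passes through the saddle point. The Gibbs free energy of activation is the electronic barrier plus the changes in zero-point energy and thermal enthalpy, plus the entropy term, which is minus the temperature times the change in entropy. This step's barrier is 80.8 kcal/mol in electronic energy and 79.3 kcal/mol in free energy: a correction of -1.5 kcal/mol. -1.3 kcal/mol is the median correction over 77 of the class's steps, and -2.6 kcal/mol to 0.0 kcal/mol holds four in five of them; the step told here lies inside that range. The rule to carry over: electronic barrier less 1.3 kcal/mol gives the barrier in free energy, within 1.3 kcal/mol for at least four in five counted steps. Checked on this step itself: 79.5 kcal/mol from the rule, 79.3 kcal/mol from the calculation, a distance of 0.2 kcal/mol, inside the margin.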